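The structures of `O=C1CC[N+:6](=[CH2:5])[N-:8]1.C[N:4]=[CH2:9]>>C[N:4]1[N:8]2C(=O)CC[N:6]2[CH2:5][CH2:9]1` put a carbonyl group next to N8 in the ring of the cyclic reactant, a ring methylene group and the exocyclic methylene C5 on N6, a methyl group on N4 of the imine, and two hydrogens on C9. N6 carries the positive formal charge and N8 the negative one; the drawn product has neither. C5-C9 and N8-N4 are the two new bonds. C5-N6 drops to a single bond, and C9-N4 drops to a single bond. The step drawn here, read from left to right, is a 1,3-dipolar cycloaddition of an azomethine imine to an imine. This way round is computed here as a rival to the other one; whether partners of these two kinds take it in an experiment is not said here.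

The endo saddle point of this step and the minima on both sides were optimised at B3LYP-D3(BJ)/def2-SVP; each other level in this discussion is a single point on those geometries. Several questions are open for this one saddle point. What does the dispersion term do to the barrier? What does a change of basis set do, and what does a change to another functional do? How high is the barrier at each level, and what reaction energy stands beside it?

Energies are given in electronic energy at B3LYP-D3(BJ)/def2-SVP in the gas phase, unless something else is named, and a barrier is counted from the separated molecules. Take the dispersion term to begin with: at B3LYP-D3(BJ)/def2-SVP, in electronic energy, the D3(BJ) dispersion term lowers the barrier, counted from the separated molecules, by 7.3 kcal/mol. On the basis-set side, set against B3LYP-D3(BJ)/def2-SVP, B3LYP-D3(BJ)/6-31G(d)//B3LYP-D3(BJ)/def2-SVP moves the barrier, counted from the separated molecules, by 0.8 kcal/mol, which counts as about the same, both in electronic energy in the gas phase. For the second basis set, set against B3LYP-D3(BJ)/def2-SVP, B3LYP-D3(BJ)/def2-TZVP//B3LYP-D3(BJ)/def2-SVP raises the barrier, counted from the separated molecules, by 5.0 kcal/mol, both in electronic energy in the gas phase. Two levels with other functionals remain. For the one of them, set against B3LYP-D3(BJ)/def2-SVP, M06-2X/6-31G(d)//B3LYP-D3(BJ)/def2-SVP raises the barrier, counted from the separated molecules, by 2.7 kcal/mol, both in electronic energy in the gas phase. For the other, set against B3LYP-D3(BJ)/def2-SVP, PBE0-D3(BJ)/def2-SVP//B3LYP-D3(BJ)/def2-SVP lowers the barrier, counted from the separated molecules, by 1.9 kcal/mol, both in electronic energy in the gas phase.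

How high, then, does the saddle point stand at each level? On the geometries optimised at B3LYP-D3(BJ)/def2-SVP, the saddle point's and those of the minima on both sides, the barrier in electronic energy above the separated molecules in the gas phase comes to 15.1 kcal/mol at B3LYP-D3(BJ)/def2-SVP, 22.4 kcal/mol at B3LYP/def2-SVP, 14.3 kcal/mol at B3LYP-D3(BJ)/6-31G(d), 20.1 kcal/mol at B3LYP-D3(BJ)/def2-TZVP, 17.8 kcal/mol at M06-2X/6-31G(d) and 13.2 kcal/mol at PBE0-D3(BJ)/def2-SVP.

Now the energy of the step from one side to the other. The geometry's own level comes first, with a reaction energy of -17.3 kcal/mol in electronic energy between the separate, relaxed molecules of the two sides at B3LYP-D3(BJ)/def2-SVP in the gas phase. Next stands a reaction energy of -10.5 kcal/mol in electronic energy between the separate, relaxed molecules of the two sides at B3LYP/def2-SVP//B3LYP-D3(BJ)/def2-SVP in the gas phase. The two other basis-set entries are a reaction energy of -15.8 kcal/mol in electronic energy between the separate, relaxed molecules of the two sides at B3LYP-D3(BJ)/6-31G(d)//B3LYP-D3(BJ)/def2-SVP in the gas phase and a reaction energy of -8.7 kcal/mol in electronic energy between the separate, relaxed molecules of the two sides at B3LYP-D3(BJ)/def2-TZVP//B3LYP-D3(BJ)/def2-SVP in the gas phase. The two remaining single points close the series with a reaction energy of -22.6 kcal/mol in electronic energy between the separate, relaxed molecules of the two sides at M06-2X/6-31G(d)//B3LYP-D3(BJ)/def2-SVP in the gas phase and a reaction energy of -26.2 kcal/mol in electronic energy between the separate, relaxed molecules of the two sides at PBE0-D3(BJ)/def2-SVP//B3LYP-D3(BJ)/def2-SVP in the gas phase.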